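What changes between the two sides of this step, and what does it come to?

Let us take it slowly and read the drawing first, with the groups at the reacting atoms in view: `CC(C)(C1CCC1)[S@H+:2][SiH2-:6]>>CC(C)(C1CCC1)[S:2][SiH3:6]`. S2 bears H2 and a carbon that holds two methyl groups and a cyclobutyl ring, and Si6 bears two hydrogens besides the sulfur.

As drawn, from left to right, this step is a shift of a hydrogen from sulfur to silicon in the Lewis adduct of a silylene with a single thiol molecule, the second half of the insertion into the S-H bond, computed in the gas phase.

On the left stands one molecule with two formal charges, plus on S2 and minus on Si6. On the right stands one molecule with no formal charge, a sulfide whose S2 holds no hydrogen and whose Si6 holds three. The new bond on the product side is Si6-H2, and the bond that is gone is S2-H2.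

Each reaction energy is the difference between the reactant and the product, each at its lowest located minimum: what the product side has, less what the reactant side has; the geometries, the harmonic frequencies and the energies all come from one level, B3LYP-D3(BJ)/def2-SVP in the gas phase; the class is one in which one molecule becomes another. For this step the calculation gives a reaction energy of -41.0 kcal/mol in electronic energy and of -40.2 kcal/mol with zero-point energy: its correction is +0.8 kcal/mol. Zero-point energy is what vibrations hold even at absolute zero, and the correction is its change from the reactant side to the product side; as many molecules leave as entered, and what changes is how stiff the vibrations are. Over all 17,607 computed steps in which one molecule becomes another, whatever their class, none larger than 26 non-hydrogen atoms, 0.0 kcal/mol is the median correction, and from -0.9 kcal/mol to +1.9 kcal/mol lie four in five; for any such step of a class not counted here the rule by the count of molecules lets the electronic reaction energy stand as the estimate; margin 1.9 kcal/mol. Taken by itself, this class has 141 counted steps with a median correction of +0.8 kcal/mol, and +0.7 kcal/mol to +1.0 kcal/mol holds four in five; the step told here stands inside that range. Knowing the class sharpens the estimate: add 0.8 kcal/mol to the electronic reaction energy of a further step to reach the one with zero-point energy, margin 0.2 kcal/mol, that range's farthest reach from its median, which covers at least four in five of the counted steps; it is the correction's spread that the margin measures: how accurate the reaction energy is at this level is another matter. On this step the rule by the count of molecules adds nothing: -41.0 kcal/mol against -40.2 kcal/mol computed, 0.8 kcal/mol apart, inside the count's margin of 1.9 kcal/mol. The class's rule on this step: -41.0 kcal/mol plus 0.8 kcal/mol gives -40.2 kcal/mol, which is the computed value to the tenth; the nearer estimate is the class's.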